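Read from left to right, the step at issue is `CO[C@@:4]12[CH:9]=[CH:3][C@@H:10]([C:1](=O)[O:6]1)[C:11](OC)=[C:7]2C>>CO[c:4]1[cH:9][cH:3][cH:10][c:11](OC)[c:7]1C.O=[C:1]=[O:6]`. On the left, the bridgehead C4 carries a methoxy group and is joined to O6, C9 and C7. The other bridgehead, C10, carries a hydrogen and no heteroatom, and is joined to C1, C3 and C11. C11 carries a second methoxy group and C7 a methyl group. C9 and C3 share one double bond, C11 and C7 another. C1 bears the carbonyl oxygen and is joined to O6, which closes the bridge between C10 and C4. Two bonds break, C10-C1 and C4-O6. C1 and O6 end up in `O=C=O`, and C4, C9, C3, C10, C11 and C7 remain as the six-membered ring of `COc1cccc(OC)c1C`. As drawn, from left to right, this step is a retro-Diels-Alder loss of carbon dioxide from the bicyclic adduct of a 2-pyrone and an alkyne.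

The forecaster reasoned that loosening C4-O6 would develop positive character at C4. The methoxy groups on C4 and C11 should stabilise that character, and the departing oxygen would become part of a well-stabilised carboxylate-like fragment. Stretching C10-C1 first would leave electron density on C10 with little to hold it. The forecaster concluded that C4-O6 would change before C10-C1. It reasoned that C10-C1 would finish breaking afterward without a separate intermediate, so the path should run in one stage. The forecaster reasoned that forming the benzene ring and releasing carbon dioxide would give a large driving force. That driving force should place the transition state early. The forecaster judged that this force and the two methoxy groups would hold the barrier down.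

Turning to the path, what follows is electronic energy at B3LYP-D3(BJ)/def2-SVP in the gas phase wherever nothing else is named, with each barrier counted from the minimum at the reactant end of the path. Throughout, the bond orders are of Wiberg's kind, in the IAO basis. C10-C1 and C4-O6 are the bonds to watch: at 1% of the stretch of the path in which the bonds change the electronic energy at B3LYP-D3(BJ)/def2-SVP in the gas phase is 1.5 kcal/mol above the minimum at the reactant end of the path, with C10-C1 at 1.56 Å (bond order 0.89), C4-O6 at 1.57 Å (0.74).

Where does the transition state lie? The transition state comes at 24% of the stretch of the path in which the bonds change. The blind forecast that the transition state would be early holds: judged by how far the bond changes have come at the transition state, 27% on average (under 40% early, over 60% late), the transition state is early; the per cent of the stretch says where it lies on the way, which is another measure.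

How high is the climb to it? The calculation gives a barrier in electronic energy above the minimum at the reactant end of the path at ωB97M-V/def2-TZVP//B3LYP-D3(BJ)/def2-SVP in the gas phase that comes to 7.3 kcal/mol. Beside it stands a barrier in electronic energy above the minimum at the reactant end of the path at B3LYP-D3(BJ)/def2-SVP in the gas phase that comes to 4.3 kcal/mol. The blind forecast of 24.0 kcal/mol for the barrier in electronic energy above the minimum at the reactant end of the path at B3LYP-D3(BJ)/def2-SVP in the gas phase came out 19.7 kcal/mol too high.

Do the two bonds change together or one after the other? The blind forecast that C4-O6 would change before C10-C1 along the path holds: along the path C4-O6 changes before C10-C1. In the computed path, C4-O6 reaches half of its change at 29% of the stretch of the path in which the bonds change, while C10-C1 reaches half of its change at 59% of that stretch. As to the form of the path, the blind forecast that the path would run in one stage holds: along the path the bonds change in one stage.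

Look again at C4-O6 and C10-C1: at 48% of the stretch of the path in which the bonds change the electronic energy at B3LYP-D3(BJ)/def2-SVP in the gas phase is 0.2 kcal/mol above the minimum at the reactant end of the path, with C10-C1 at 1.78 Å (bond order 0.59), C4-O6 at 2.12 Å (0.19). The point at 48% of that stretch is not the path's end: its energy stands 53.1 kcal/mol above the minimum at the product end of the path. The step has a reaction energy of -52.9 kcal/mol in electronic energy between the minima at the two ends of the path at B3LYP-D3(BJ)/def2-SVP in the gas phase.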